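Question: for the step `C[C:2]#[N+:4][CH2-:1].C1CO[CH:5]=[CH:7]C1>>C[C:2]1=[N:4][CH2:1][C@@H:5]2OCCC[C@H:7]12`, what barrier does each level of theory give for the same saddle point?

Two bonds have to be made, C2-C7 and C1-C5, and none is drawn as breaking. C1 is the methylene end of `[CH2-:1][N+:4]#[C:2]C`, with the formal negative charge, bound to the positive N4; C2 carries the methyl group. In `[CH:7]1=[CH:5]OCCC1`, C5 is the alkene carbon bound to the ring oxygen and C7 is its partner. C1 joins C5, C2 joins C7, and C7-C5 drops to a single bond. The drawn product `CC1=NC[C@@H]2OCCC[C@H]12` has a five-membered ring with a carbon-nitrogen double bond, fused to the six-membered ring with the oxygen. The step drawn here, read from left to right, is a 1,3-dipolar cycloaddition of a nitrile ylide to an alkene.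

The saddle point and the minima on both sides were optimised at B3LYP-D3(BJ)/def2-SVP. Every other level in this answer is a single point on those geometries. The structures stay; only the energy is evaluated anew. Two questions are open. How far does the barrier at each other level stand from the barrier at the level of the geometry? And what is the barrier itself at each level? Unless something else is named, an energy here is an electronic energy at B3LYP-D3(BJ)/def2-SVP in the gas phase and a barrier is counted from the separated molecules.

Begin with the basis set alone: the next level keeps the functional of the reference and replaces its basis set. With B3LYP-D3(BJ)/def2-SVP as the reference, B3LYP-D3(BJ)/6-31G(d)//B3LYP-D3(BJ)/def2-SVP gives a barrier, counted from the separated molecules, that is 1.5 kcal/mol lower, in electronic energy in the gas phase. The following level replaces functional and basis set at once. With B3LYP-D3(BJ)/def2-SVP as the reference, PBE0-D3(BJ)/def2-TZVP//B3LYP-D3(BJ)/def2-SVP moves the barrier, counted from the separated molecules, by no more than 0.6 kcal/mol, in electronic energy in the gas phase: the two values count as about the same. The remaining two levels keep that basis set, and each brings a functional of its own. With B3LYP-D3(BJ)/def2-SVP as the reference, ωB97M-V/def2-TZVP//B3LYP-D3(BJ)/def2-SVP gives a barrier, counted from the separated molecules, that is 3.4 kcal/mol higher, in electronic energy in the gas phase. One level remains, with the same basis set again. With B3LYP-D3(BJ)/def2-SVP as the reference, ωB97X-D/def2-TZVP//B3LYP-D3(BJ)/def2-SVP gives a barrier, counted from the separated molecules, that is 4.5 kcal/mol higher, in electronic energy in the gas phase.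

Now the barriers themselves, in the same order of levels and with the reference in front. The barrier in electronic energy above the separated molecules in the gas phase, always with the saddle point and the minima on both sides as optimised at B3LYP-D3(BJ)/def2-SVP, comes to 9.8 kcal/mol at B3LYP-D3(BJ)/def2-SVP, 8.3 kcal/mol at B3LYP-D3(BJ)/6-31G(d), 10.4 kcal/mol at PBE0-D3(BJ)/def2-TZVP, 13.2 kcal/mol at ωB97M-V/def2-TZVP and 14.3 kcal/mol at ωB97X-D/def2-TZVP.

The other end of the path comes next, in that order again. How does the drawn product stand against the two starting molecules? The reference gives a -65.3 kcal/mol reaction energy at B3LYP-D3(BJ)/def2-SVP in the gas phase, in electronic energy, between the separate, relaxed molecules of the two sides. Replacing the basis set alone brings a -69.2 kcal/mol reaction energy at B3LYP-D3(BJ)/6-31G(d)//B3LYP-D3(BJ)/def2-SVP in the gas phase, in electronic energy, between the separate, relaxed molecules of the two sides. Replacing functional and basis set at once brings a -72.0 kcal/mol reaction energy at PBE0-D3(BJ)/def2-TZVP//B3LYP-D3(BJ)/def2-SVP in the gas phase, in electronic energy, between the separate, relaxed molecules of the two sides. The remaining two levels give a -72.9 kcal/mol reaction energy at ωB97M-V/def2-TZVP//B3LYP-D3(BJ)/def2-SVP in the gas phase, in electronic energy, between the separate, relaxed molecules of the two sides and a -70.5 kcal/mol reaction energy at ωB97X-D/def2-TZVP//B3LYP-D3(BJ)/def2-SVP in the gas phase, in electronic energy, between the separate, relaxed molecules of the two sides.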